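`C=[C:4]=[N:9]C.C[C:5](=O)[OH:8]`

Student's question: which bonds change when these two molecules react, and how does it happen?

Let us begin with the ring in which the bonds change. It has four atoms, C4, N9, C5 and O8, and they come from the two sides of this reaction: `C=[C:4]=[N:9]C.C[C:5](=O)[OH:8]>>C=[C:4]([N:9](C)[C:5](C)=O)[OH:8]`.

Read each label off the drawing. C4 is the central carbon of `C=[C:4]=[N:9]C`: it has a double bond to a methylene end and a double bond to N9, and N9 carries a methyl group. In the acid `C[C:5](=O)[OH:8]`, C5 is the carbonyl carbon, bearing a methyl group and a doubly bonded oxygen, and O8 is the hydroxyl oxygen on C5.

Now compare the two sides. N9-C5 forms. C4-O8 forms as well. C5-O8 breaks. N9-C4 drops to a single bond. O8 keeps its hydrogen, so the drawn change is a swap of partners around the ring: C5 moves across to N9, and O8 moves across to C4.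

The drawing leaves some things open. Where on the path does the transition state lie? How high does it stand? Do the bonds change together or one after the other?

We need two conventions for the numbers. What follows is electronic energy at B3LYP-D3(BJ)/def2-SVP in the gas phase wherever nothing else is named, with each barrier counted from the complex of the two partners. Charges are IAO charges and bond orders are Wiberg bond orders in the IAO basis.

Now follow the path from the reactant end. The things to look at are the distance from N9 to C5, the distance from C4 to O8, and the length of the bond joining C5 to O8, with the bond order of each. In the calculation, 1% into the stretch of the path in which the bonds change, the electronic energy at B3LYP-D3(BJ)/def2-SVP in the gas phase stands at 17.1 kcal/mol above the complex of the two partners; N9-C5 is 2.23 Å long (bond order 0.09), C4-O8 is 2.37 Å long (0.02), C5-O8 is 1.39 Å long (1.00).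

Next, look for the top of the climb. The transition state comes at 32% of the stretch of the path in which the bonds change, and judged by how far the bond changes have come, the transition state is central.

How high does that top stand? The calculation gives a barrier in electronic energy above the complex of the two partners at B3LYP-D3(BJ)/def2-SVP in the gas phase that comes to 47.7 kcal/mol. Beside it stands a barrier in electronic energy above the complex of the two partners at ωB97M-V/def2-TZVP//B3LYP-D3(BJ)/def2-SVP in the gas phase that comes to 49.9 kcal/mol.

Now take the three ring bonds side by side and ask about their order. Along the path C5-O8 and N9-C5 change together, and along the path C4-O8 and N9-C5 change together. At the transition state, C5-O8 and N9-C5 are about equally far along at the transition state.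

Go on past the transition state and look at the same distances in the ring again, with their bond orders. On this side of the saddle, 76% into the stretch of the path in which the bonds change, the electronic energy at B3LYP-D3(BJ)/def2-SVP in the gas phase stands at 1.7 kcal/mol below the complex of the two partners; N9-C5 is 1.47 Å long (bond order 0.94), C4-O8 is 1.38 Å long (1.01), C5-O8 is 2.20 Å long (0.05). At 76% of that stretch the path is not yet at its end: the energy there lies 20.2 kcal/mol above the minimum at the product end of the path. The computed step has a reaction energy of -21.9 kcal/mol in electronic energy between the minima at the two ends of the path at B3LYP-D3(BJ)/def2-SVP in the gas phase.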